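`C/[N:8]=[C:1](\C)[C:7](C)=[C:4]=O`

The bonds change in a ring of four atoms at the saddle point: N8, C1, C7 and C4. In the open chain `C/[N:8]=[C:1](\C)[C:7](C)=[C:4]=O` these atoms already stand in a row. N8 is doubly bonded to C1, C1 is singly bonded to C7, and C7 is doubly bonded to C4, the carbon that carries the oxygen.

What has to happen for the chain to become `C[N:8]1[C:4](=O)[C:7](C)=[C:1]1C`? One new bond is needed, and it joins the two ends of the row: N8-C4 forms. Within the row, C1-N8 drops to a single bond, C1-C7 rises to a double bond, and C7-C4 drops to a single bond. The carbon-oxygen double bond at C4 is drawn the same on both sides. The methyl groups on N8, C1 and C7 stay where they are.

On which geometries do the energies stand? The saddle point and the two minima beside it were optimised once, and every other level is a single point on those structures. As for the convention, the level is B3LYP-D3(BJ)/def2-SVP in the gas phase and the energies are given in electronic energy, unless something else is named; a barrier is counted from the minimum at the reactant end of the path.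

How high is the barrier to the ring closure at the geometry's own level? The calculation finds an 11.4 kcal/mol barrier in electronic energy above the minimum at the reactant end of the path at B3LYP-D3(BJ)/def2-SVP in the gas phase.

What does the same method give when its dispersion term is left out? Here the closure has a 10.9 kcal/mol barrier in electronic energy above the minimum at the reactant end of the path at B3LYP/def2-SVP//B3LYP-D3(BJ)/def2-SVP in the gas phase.

And with the other functional and the other basis set? That single point yields a 13.2 kcal/mol barrier in electronic energy above the minimum at the reactant end of the path at ωB97M-V/def2-TZVP//B3LYP-D3(BJ)/def2-SVP in the gas phase.

How does the energy of the closed ring compare with that of the open chain? The geometry's own level gives a reaction energy of 0.8 kcal/mol in electronic energy between the minima at the two ends of the path at B3LYP-D3(BJ)/def2-SVP in the gas phase. The single point that leaves out the dispersion term has a reaction energy of 0.0 kcal/mol in electronic energy between the minima at the two ends of the path at B3LYP/def2-SVP//B3LYP-D3(BJ)/def2-SVP in the gas phase. The third level arrives at a reaction energy of -1.1 kcal/mol in electronic energy between the minima at the two ends of the path at ωB97M-V/def2-TZVP//B3LYP-D3(BJ)/def2-SVP in the gas phase.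

What does the dispersion term do to the barrier? At B3LYP-D3(BJ)/def2-SVP, in electronic energy, the D3(BJ) dispersion term moves the barrier, counted from the minimum at the reactant end of the path, by 0.5 kcal/mol, which counts as about the same.

Which way does the remaining shift go, and by how much? Set against B3LYP-D3(BJ)/def2-SVP, ωB97M-V/def2-TZVP//B3LYP-D3(BJ)/def2-SVP raises the barrier, counted from the minimum at the reactant end of the path, by 1.8 kcal/mol, both in electronic energy in the gas phase.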